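`COC(C[CH2:6][C:1](=O)[N:3]=[N+:5]=[N-:9])OC>>COC(C[CH2:6][N:3]=[C:1]=O)OC.[N:5]#[N:9]`

`O=[C:1]([N:3]=[N+:5]=[N-:9])[CH2:6]COc1ccccc1>>[N:9]#[N:5].O=[C:1]=[N:3][CH2:6]COc1ccccc1`

The two reactions shown share their class: either one, taken from left to right as drawn, is a Curtius rearrangement.

Same in both: the reacting end. C6 is a methylene carbon bonded to the carbonyl carbon C1, and C1 carries the azide chain N3, N5, N9. The left-hand side of the dimethoxymethyl member and of the phenoxy member is one molecule, an acyl azide. Each right-hand side is two molecules: an isocyanate, in which N3 links C1 and C6, and dinitrogen, made of N5 and N9.

C6-N3 forms, a bond the left-hand side lacks. C6-C1 breaks, and N3-N5 breaks. C1-N3 is drawn single on the left and double on the right; N5-N9 is drawn double on the left and triple on the right.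

The changed group: the dimethoxymethyl member has a carbon bearing two methoxy groups, and the phenoxy member has an oxygen bearing a phenyl ring. In each, the group is attached to the methylene carbon bonded to C6. It therefore sits further off, on none of the atoms whose bonds change and next to none of them, with one carbon between it and C6. On the right-hand side it is in the isocyanate, still one carbon away from C6, which is now bonded to N3.

Right-hand side less left-hand side, taken between the separate, relaxed molecules of the two sides: that is either member's reaction energy; only the medium changes; the reaction energies stay electronic and at B3LYP-D3(BJ)/def2-SVP; a difference of 1.0 kcal/mol or less is too close to call; above that, the lower reaction energy is the more negative or less positive one; the four numbers rest on the structures optimised in the gas phase.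

The dimethoxymethyl member's reaction energy in the gas phase amounts to -44.0 kcal/mol, the phenoxy member's to -45.3 kcal/mol: a difference of 1.3 kcal/mol, and the phenoxy member lies lower.

Taken in a conductor-like polarizable continuum model of acetonitrile, the reaction energy is -43.5 kcal/mol in the dimethoxymethyl member's case and -44.3 kcal/mol in the phenoxy member's, 0.8 kcal/mol from each other: no lower member is named.

The phenoxy member's reaction energy less the dimethoxymethyl member's equals the energy of an exchange on paper, in which the phenoxy member's reaction runs forwards and the dimethoxymethyl member's backwards.

On going from the gas phase to the conductor-like model of acetonitrile the reaction energy of the dimethoxymethyl member shifts by +0.5 kcal/mol, the one of the phenoxy member by +1.0 kcal/mol; the difference between the two changes by 0.5 kcal/mol, from -1.3 kcal/mol to -0.8 kcal/mol.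

Within the class (297 counted pairs from 203 reactions), signs aside, the median is 0.6 kcal/mol for a reaction energy's shift and 0.4 kcal/mol for a difference's change, and 0.9 kcal/mol bounds the change in eight pairs out of ten; 148 pairs can be ranked in the gas phase, and in the conductor-like model of acetonitrile the ranking is unchanged in 124, reversed in none and lost, as too close, in 24; this pair was itself counted.

If a further pair from the class is to be judged, the difference in the gas phase is kept as the estimate in the conductor-like model of acetonitrile, with 0.9 kcal/mol either way covering eight cases out of ten; the lower member stays the lower in 124 of 148 pairs that can be ranked; single reaction energies are shifted more, but less than twice as much: 0.6 kcal/mol against 0.4 kcal/mol in the median; the accuracy of the continuum model is not what these counts test.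

For this pair the rule is off by 0.5 kcal/mol, a miss within the 0.9 kcal/mol that covers eight pairs in ten; and a ranking is possible in the gas phase (the phenoxy member lower) but not in the conductor-like model of acetonitrile.

How often such an estimate holds was counted on some computed cases of the class; for further cases it may hold less often.

B3LYP-D3(BJ)/def2-SVP puts the gas-phase reaction energies too high: on the same geometries ωB97M-V/def2-TZVP gives -51.9 kcal/mol for the dimethoxymethyl member and -54.4 kcal/mol for the phenoxy member. In acetonitrile, by the same solvent shifts as above, they become -51.4 kcal/mol for the dimethoxymethyl member and -53.4 kcal/mol for the phenoxy member, so there the phenoxy member has the lower reaction energy.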